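What does the transition state of this step look like, and how high is its barrier: `C/[N+:1]([CH2-:9])=[CH:8]/[C:3](C)=[O:7].CO[C:2]#[CH:6]>>CO[C:2]1=[CH:6][CH2:9][N:1](C)[C@H:8]1[C:3](C)=[O:7]`?

The forecaster thought of the acetyl group on C8 above all: it should pull charge toward that carbon. Before we follow that thought, let us fix what the drawing shows. The step drawn here, read from left to right, is a 1,3-dipolar cycloaddition of an azomethine ylide to an alkyne. Partner A is `[CH2-:9]/[N+:1](C)=[CH:8]\[C:3](C)=[O:7]`, which bears N1, C3, O7, C8 and C9, and partner B is `[CH:6]#[C:2]OC`, which bears C2 and C6. Read the labels with care. Partner A has a methyl group on N1, an acetyl group on C8 and a methylene end at C9. Partner B has a methoxy group on C2, and C6 is its terminal carbon. Two bonds form, C8-C2 and C9-C6. C2-C6 is drawn triple on the left and double on the right, N1-C8 goes from double to single, and the product as drawn holds a five-membered ring.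

Now back to the forecaster, who had only these structures to go on. The forecaster reasoned that the acetyl group should lower the frontier orbitals of partner A and leave it electron-poor. It thought that the methoxy group should make partner B electron-rich. It expected the nucleophilic density to gather on C6 and the electrophilic character on C2. It then took charge matching to pair C8 with C6 and C9 with C2, which is probably a mistake: charge pulled toward C8 would pair that carbon with the electrophilic C2, and C9 with C6. On its own reading of the charges, the forecaster judged the drawn pairing of C8 with C2 and C9 with C6 to be a weak match, so the barrier should be noticeably higher than for a well-matched case. The forecaster assumed that both partners would be reactive and that this would keep the barrier in check.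

The two forming bonds came next in that reasoning. The forecaster reasoned that C9-C6 should be the shorter of the two at the transition state, since the bare methylene C9 and the terminal carbon C6 should meet most easily. It expected C8-C2 to stay longer, since both of its carbons should carry heavier groups and, on that same reading of the charges, lack a good match. The forecaster concluded that the transition state should be early, because the cycloaddition should be strongly exothermic and the forming bonds should still be long.

Now leave that reasoning behind and turn to the calculation, one question at a time. Start with the two partners on their own and their orbitals. The gap from the HOMO of partner A to the LUMO of partner B at B3LYP-D3(BJ)/def2-SVP, 6.5 eV, is larger than the gap from the HOMO of partner B to the LUMO of partner A at B3LYP-D3(BJ)/def2-SVP, 5.4 eV.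

One convention belongs here, ahead of any energy: what follows is electronic energy at ωB97M-V/def2-TZVP on geometries from B3LYP-D3(BJ)/def2-SVP in the gas phase, with each barrier counted from the complex of the two partners, wherever nothing else is named. The separated molecules offer an opening look at the climb, with its cost split between the partners: the 7.8 kcal/mol of electronic energy to distort partner A, the 9.2 kcal/mol of electronic energy to distort partner B and the electronic interaction energy of -15.0 kcal/mol between them add up to the barrier of 2.0 kcal/mol in electronic energy above the separated molecules at B3LYP-D3(BJ)/def2-SVP in the gas phase. The electronic distortion energy of partner B at B3LYP-D3(BJ)/def2-SVP in the gas phase, 9.2 kcal/mol, is larger than that of partner A, 7.8 kcal/mol.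

You asked how high the barrier is, and the calculation arrives at an 11.3 kcal/mol barrier in electronic energy above the complex of the two partners at ωB97M-V/def2-TZVP//B3LYP-D3(BJ)/def2-SVP in the gas phase. The blind forecast of 14.0 kcal/mol for the barrier in electronic energy above the complex of the two partners at ωB97M-V/def2-TZVP//B3LYP-D3(BJ)/def2-SVP in the gas phase turned out 2.7 kcal/mol too high. For the whole step the calculation has a reaction energy that comes to -72.5 kcal/mol in electronic energy between the minima at the two ends of the path at ωB97M-V/def2-TZVP//B3LYP-D3(BJ)/def2-SVP in the gas phase. The path has a single stage.

Next, stand at the saddle point and look at the two new bonds one by one. The optimised structure has C8-C2 measuring 2.40 Å at the transition state. On this bond, the forecast of 2.45 Å for C8-C2 turned out 0.05 Å too long, which counts as a hit. For the other new bond the same structure shows C9-C6 measuring 2.46 Å. The forecast of 2.20 Å for C9-C6 turned out 0.26 Å too short. The guess that C9-C6 would be the shorter of the two new bonds did not hold. Now follow those two bonds to the end of the path. The ring closes with C8-C2 measuring 1.52 Å at the product end of the path and C9-C6 measuring 1.50 Å.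

Lengths are one measure, and bond orders are another. Bond orders are Wiberg bond orders in the IAO basis and charges are IAO charges, at B3LYP-D3(BJ)/def2-SVP. At the saddle point the structure carries a C8-C2 bond order of 0.20 at the transition state and a C9-C6 bond order of 0.22. The neighbouring bonds have a C2-C6 bond order of 2.51, a C9-N1 bond order of 1.43 and a C8-C3 bond order of 1.15. Put each new bond on its own scale: C8-C2 has covered 21% of the way to its product bond order, and C9-C6 has covered 22% of the way to its product bond order. Along the path C9-C6 and C8-C2 change together. On average the two forming bonds stand at 21% of their change in bond order at the transition state.

That leaves your first question, where on the path the saddle point sits. The blind forecast that the transition state would be early holds: the saddle point is early.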